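The question is how high the barrier of the step `FC(F)[C:8]#[N+:6][S-:9].C[C:2](c1cccnc1)=[CH2:3]>>C[C@@:2]1(c2cccnc2)[C:8](C(F)F)=[N:6][S:9][CH2:3]1` stands, how long the two forming bonds are at the transition state, and where on the path that transition state lies.

The forecaster's first thought on seeing the structures was that the difluoromethyl group on C8 should lower the frontier orbital energies of the nitrile sulfide somewhat. As drawn, from left to right, this step is a 1,3-dipolar cycloaddition of a nitrile sulfide to an alkene. Partner A is `FC(F)[C:8]#[N+:6][S-:9]`, which bears N6, C8 and S9, and partner B is `[CH2:3]=[C:2](C)c1cccnc1`, which bears C2 and C3.

The structures can be read directly. In partner A the difluoromethyl group sits on C8, C8 is joined to N6 by a triple bond, and N6 is joined to S9. N6 carries a positive formal charge and S9 a negative one. In partner B, C2 bears a methyl group and a pyridine ring, and C3 is the methylene end of the double bond. Two bonds form, C8-C2 and S9-C3, and C2-C3 drops to a single bond. In the product C8 and N6 are joined by a double bond. The drawn product holds a five-membered ring with one sulfur atom and one nitrogen atom in it.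

The forecaster thought that the pyridine ring conjugated to the double bond would activate partner B moderately. It reasoned that sulfur on the terminal carbon would help the barrier, and that C8 on the carbon bearing the ring would help as well. The forecaster assumed that the quaternary centre being built at C2 would add some cost. From these points the forecaster inferred a single figure for the barrier.

For the geometry, the forecaster reasoned that the long, diffuse orbitals of sulfur and its longer final bond would let S9 reach C3 at a greater distance than C8 would need to reach C2. Both distances should stay clear of the product bond lengths, and the conjugation of the ring and of the dipole should stay largely intact. The forecaster concluded that the transition state would be early.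

Now the calculation. It locates a saddle point with a single imaginary frequency of 350i cm-1. Along the path the bonds change in one stage.

For the energies, barriers are counted from the separated molecules; unless something else is named they are given in electronic energy, in the gas phase, at ωB97M-V/def2-TZVP//B3LYP-D3(BJ)/def2-SVP. How high is the saddle point? On the geometries optimised at B3LYP-D3(BJ)/def2-SVP, the saddle point's and those of the minima on both sides, the barrier in electronic energy above the separated molecules in the gas phase comes to 5.2 kcal/mol at M06-2X/6-311+G(d,p), 7.7 kcal/mol at M06-2X/def2-TZVP, 3.7 kcal/mol at PBE0-D3(BJ)/def2-TZVP and 5.9 kcal/mol at ωB97M-V/def2-TZVP. The blind forecast of 13.0 kcal/mol for the barrier in electronic energy above the separated molecules at ωB97M-V/def2-TZVP//B3LYP-D3(BJ)/def2-SVP in the gas phase lies 7.1 kcal/mol over the calculated value.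

Over the whole step there stands a -57.5 kcal/mol reaction energy in electronic energy between the separate, relaxed molecules of the two sides at ωB97M-V/def2-TZVP//B3LYP-D3(BJ)/def2-SVP in the gas phase. The partners have to pay for their new shapes at the saddle point. The electronic distortion energy of partner A at B3LYP-D3(BJ)/def2-SVP in the gas phase, 15.6 kcal/mol, is larger than that of partner B, 6.4 kcal/mol. Against that stands an electronic interaction energy of -20.6 kcal/mol between the two distorted partners at the transition state at B3LYP-D3(BJ)/def2-SVP in the gas phase. Next, the frontier orbitals of the separate partners. The gap from the HOMO of partner B to the LUMO of partner A at B3LYP-D3(BJ)/def2-SVP, 5.1 eV, is smaller than the gap from the HOMO of partner A to the LUMO of partner B at B3LYP-D3(BJ)/def2-SVP, 5.4 eV.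

The geometry comes next, bond by bond. The new carbon-carbon bond ends with C8-C2 measuring 1.54 Å at the product end of the path, and the optimised saddle point has C8-C2 measuring 2.28 Å at the transition state. The forecast of 2.30 Å for C8-C2 is 0.02 Å longer than the calculated value and counts as a hit.

The sulfur-carbon bond ends with S9-C3 measuring 1.85 Å at the product end of the path, and the same saddle point shows S9-C3 measuring 2.66 Å at the transition state. The forecast of 2.45 Å for S9-C3 is 0.21 Å shorter than the calculated value.

The electronic side of the saddle point remains. The bond orders are of Wiberg's kind, in the IAO basis and the charges are IAO charges, at B3LYP-D3(BJ)/def2-SVP. The partners carry a net charge of 0.02 e on partner A at the transition state and a net charge of -0.02 e on partner B at the transition state. The sulfur atom has -0.04 e on S9 at the reactant end of the path and then 0.08 e on S9 at the transition state.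

The bonds themselves come last. In the motion across the saddle point, of the stretching of the two forming bonds in the imaginary mode, C8-C2 makes up 70%. The forming bonds show a bond order of 0.26 for C8-C2 at the transition state and a bond order of 0.30 for S9-C3. The two bonds of the old framework stand at a bond order of 2.17 for C8-N6 and a bond order of 1.56 for C2-C3. S9-C3 and C8-C2 are about equally far along at the transition state. On average the two forming bonds stand at 29% of their change in bond order at the transition state. The blind forecast that the transition state would be early holds: the transition state is early.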